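`C=C[N:5]=[N+:4]=[N-:2].CC(=O)O[CH:7]=[C:9](C)C>>C=C[N:5]1[N:4]=[N:2][C@H:7](OC(C)=O)[C:9]1(C)C`

`C=C[N:5]=[N+:4]=[N-:2].C[C:9](C)=[CH:7]C=O>>C=C[N:5]1[N:4]=[N:2][C@H:7](C=O)[C:9]1(C)C`

Read from left to right, both reactions drawn here are of one class: each is a 1,3-dipolar cycloaddition of an azide to an alkene.

The single change between the two structures is the group on C7: the acetoxy member carries an acetoxy group there, bound through its ester oxygen, and the formyl member carries a formyl group, bound through its carbonyl carbon. One partner is the same in both reactions: vinyl azide, a chain of three nitrogens in which N5 bears the vinyl group, N4 is the middle atom and N2 is the terminal atom. The other partner is an alkene with a C9-C7 double bond. C9 bears two methyl groups, and C7 bears one hydrogen and the varied group. The acetoxy member starts from an enol ester, the formyl member from an unsaturated aldehyde. In each reaction two bonds form, N5-C9 and N2-C7, and no bond breaks. C9-C7 drops to a single bond, and N5-N4 drops to a single bond. The varied group therefore sits directly on an atom that gains a bond, C7. Each product is a five-membered ring of N5, N4, N2, C7 and C9, with a double bond between N4 and N2. In this ring, N5 keeps the vinyl group, C9 keeps both methyl groups, and C7 keeps the varied group and is a stereocentre.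

Each structure is the one optimised at B3LYP-D3(BJ)/def2-SVP, whatever the level of its energy; a gap is called only where it is larger than 1.0 kcal/mol; the zero of both barriers is the separated molecules; electronic energy and the gas phase hold for every barrier here.

At B3LYP/def2-SVP, the acetoxy member has a barrier of 23.5 kcal/mol and the formyl member one of 21.0 kcal/mol: the two lie 2.5 kcal/mol apart, and the formyl member has the lower barrier.

The acetoxy member comes to a barrier of 15.7 kcal/mol at B3LYP-D3(BJ)/def2-SVP, the formyl member to one of 12.9 kcal/mol; the gap is 2.8 kcal/mol, and the lower barrier is the formyl member's.

Going from B3LYP/def2-SVP to B3LYP-D3(BJ)/def2-SVP, the barrier of the acetoxy member moves by -7.8 kcal/mol, that of the formyl member by -8.1 kcal/mol; the formyl member's barrier less the acetoxy member's makes a gap of -2.5 kcal/mol before the change and of -2.8 kcal/mol after, a move of 0.3 kcal/mol.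

Among 490 counted pairs that 505 reactions of the class form, 7.5 kcal/mol is the median size of a barrier's move and 0.6 kcal/mol that of a gap's; eight of ten gaps move by 1.3 kcal/mol or less; the order that is called at B3LYP/def2-SVP, in 267 pairs, stands at B3LYP-D3(BJ)/def2-SVP in 218, is turned round in 1 and is too close to call in 48; this pair is among those counted.

As for a further pair of this class, the gap at B3LYP-D3(BJ)/def2-SVP is estimated as the gap at B3LYP/def2-SVP, plus or minus 1.3 kcal/mol in eight cases of ten; the barriers themselves move at least twice as far: 7.5 kcal/mol in the median against 0.6 kcal/mol; none of these numbers says how accurate either level is.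

This pair's own move of the gap, 0.3 kcal/mol, lies within the 1.3 kcal/mol of eight in ten; the formyl member has the lower barrier at B3LYP/def2-SVP and at B3LYP-D3(BJ)/def2-SVP alike: the order holds.

How often such an estimate holds was counted on some computed cases of the class; for further cases it may hold less often.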